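Two bonds have to be made in `O=C[C:6](C=O)=[S+:2][O-:7].CS[CH:8]=[CH2:4]>>CS[C@H:8]1[O:7][S:2][C:6](C=O)(C=O)[CH2:4]1`: C6-C4 and O7-C8. Nothing is drawn as breaking outright, but C6-S2 drops to a single bond and C4-C8 drops to a single bond. The step drawn here, read from left to right, is a 1,3-dipolar cycloaddition of a sulfine (a thiocarbonyl oxide) to an alkene. Partner A is `O=C[C:6](C=O)=[S+:2][O-:7]`, which bears S2, C6 and O7, and partner B is `[CH2:4]=[CH:8]SC`, which bears C4 and C8.

On the drawn structures, C6 carries two aldehyde groups, C8 carries the methylthio group, and C4 is a methylene end. The new ring has five atoms: C8, O7, S2, C6 and C4. Do the two new bonds close in one go, or does the path pass through an intermediate? In the calculation, the path runs in one stage. The saddle point, with a single imaginary frequency of 387i cm-1, shows 2.05 Å for C6-C4 and 2.34 Å for O7-C8 at the transition state. The finished ring has C6-C4 measuring 1.53 Å at the product end of the path and O7-C8 measuring 1.43 Å.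

By bond order is meant the Wiberg bond order in the IAO basis, by charge the IAO charge, at B3LYP-D3(BJ)/def2-SVP. Which of the two has come further at the saddle point? C6-C4 has made 46% of its change in bond order at the transition state, while O7-C8 has made 26% of its change in bond order. Along the path O7-C8 lags behind C6-C4, and the transition state is early.

Which partner is feeding electrons to the other as the bonds form? The frontier orbitals speak to this: the gap from the HOMO of partner B to the LUMO of partner A at B3LYP-D3(BJ)/def2-SVP, 1.4 eV, is smaller than the gap from the HOMO of partner A to the LUMO of partner B at B3LYP-D3(BJ)/def2-SVP, 7.7 eV. As for the charges, partner B has given up 0.28 e of charge at the transition state, and partner A has taken up 0.28 e of charge at the transition state.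

How high is the climb to that point? Unless something else is named, barriers are counted from the complex of the two partners and given in electronic energy, in the gas phase, at B3LYP-D3(BJ)/def2-TZVP//B3LYP-D3(BJ)/def2-SVP. The path computed for this step runs through the exo saddle point. The calculation arrives at a barrier that comes to 16.8 kcal/mol above the complex of the two partners, in electronic energy at B3LYP-D3(BJ)/def2-TZVP//B3LYP-D3(BJ)/def2-SVP in the gas phase. And where does the step end? It closes with a -21.1 kcal/mol reaction energy between the minima at the two ends of the path, in electronic energy at B3LYP-D3(BJ)/def2-TZVP//B3LYP-D3(BJ)/def2-SVP in the gas phase. On the same geometries the more reliable ωB97M-V/def2-TZVP gives this step a reaction energy of -32.0 kcal/mol.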